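What is the barrier of the addition of `N#Cc1ccc([N:8]=[N+:4]=[N-:3])cc1` to `[CH2:2]=[CH:1]C(N)=O`, and which of its several numbers does the word mean?

N8 carries the aryl ring, with the cyano group para to the azide, and N3 is the terminal azide nitrogen. C1 carries the amide group, and C2 is the methylene end of the alkene. N8-C2 forms and N3-C1 forms in this step, so a five-membered ring closes, while N8-N4 and C2-C1 each drop to a single bond. The transition state in question has the amide carbonyl s-cis to the C2-C1 double bond, with the five reacting atoms in a ring.

The forecaster reasoned that the azide would give electrons through N3 to an alkene made electron-poor by the amide group, though it was probably mistaken about N3, since the nucleophilic end of an azide is the substituted nitrogen, here N8. It reasoned that the azide would have to bend on the way to the saddle point, and that this should make the addition slow. It thought that the s-cis arrangement should keep the carbonyl conjugated with the alkene, and that this should reduce the barrier. For the reaction energy, the forecaster reasoned that two new single bonds would replace one carbon-carbon pi bond and one azide pi bond. It expected the lost conjugation between amide and alkene to reduce the gain, and it judged that the step should still be clearly downhill.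

Now the convention for the numbers: energies are given in electronic energy at ωB97M-V/def2-TZVP//B3LYP-D3(BJ)/def2-SVP in the gas phase, unless something else is named, and a barrier is counted from the separated molecules. For the climb to the saddle point, the calculation arrives at a barrier of 16.1 kcal/mol in electronic energy above the separated molecules at ωB97M-V/def2-TZVP//B3LYP-D3(BJ)/def2-SVP in the gas phase. The blind forecast of 18.5 kcal/mol for the barrier in electronic energy above the separated molecules at ωB97M-V/def2-TZVP//B3LYP-D3(BJ)/def2-SVP in the gas phase lies 2.4 kcal/mol over the calculated value. Across the whole step from azide and alkene to the ring, the computed result is a reaction energy in electronic energy between the separate, relaxed molecules of the two sides at ωB97M-V/def2-TZVP//B3LYP-D3(BJ)/def2-SVP in the gas phase that comes to -33.7 kcal/mol. The blind forecast of -30.0 kcal/mol for the reaction energy in electronic energy between the separate, relaxed molecules of the two sides at ωB97M-V/def2-TZVP//B3LYP-D3(BJ)/def2-SVP in the gas phase lies 3.7 kcal/mol over the calculated value.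

The same saddle point carries other numbers when the kind of energy is varied. Going on from the bare electronic energy, the calculation reaches a barrier of 17.3 kcal/mol in electronic energy with zero-point energy above the separated molecules at ωB97M-V/def2-TZVP//B3LYP-D3(BJ)/def2-SVP in the gas phase, and the next kind gives a barrier of 16.8 kcal/mol in enthalpy above the separated molecules at ωB97M-V/def2-TZVP//B3LYP-D3(BJ)/def2-SVP in the gas phase. The harmonic treatment gives a barrier of 29.5 kcal/mol in free energy (harmonic, 1 atm) above the separated molecules at ωB97M-V/def2-TZVP//B3LYP-D3(BJ)/def2-SVP in the gas phase, and the change of standard state gives a barrier of 27.6 kcal/mol in free energy (harmonic, 1 M) above the separated molecules at ωB97M-V/def2-TZVP//B3LYP-D3(BJ)/def2-SVP in the gas phase. The free energy of activation is the difference in free energy between the transition state and the reactants in their chosen standard state, and it is the quantity that enters a rate expression. The other treatment of the low modes yields a barrier of 30.9 kcal/mol in free energy (low modes after Grimme, 1 atm) above the separated molecules at ωB97M-V/def2-TZVP//B3LYP-D3(BJ)/def2-SVP in the gas phase, and the same change of standard state then gives a barrier of 29.0 kcal/mol in free energy (low modes after Grimme, 1 M) above the separated molecules at ωB97M-V/def2-TZVP//B3LYP-D3(BJ)/def2-SVP in the gas phase.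

Next the geometries stay fixed and only the method for the energy varies. With the saddle point and the minima on both sides kept as optimised at B3LYP-D3(BJ)/def2-SVP, the barrier in electronic energy above the separated molecules in the gas phase comes to 9.8 kcal/mol at B3LYP-D3(BJ)/def2-SVP, 15.4 kcal/mol at ωB97X-D/6-311+G(d,p), 14.0 kcal/mol at ωB97X-D/def2-SVP and 16.1 kcal/mol at ωB97M-V/def2-TZVP. Counted from the geometry's own method, going from B3LYP-D3(BJ)/def2-SVP to ωB97X-D/6-311+G(d,p)//B3LYP-D3(BJ)/def2-SVP, in electronic energy in the gas phase, raises the barrier, counted from the separated molecules, by 5.5 kcal/mol, and going from B3LYP-D3(BJ)/def2-SVP to ωB97X-D/def2-SVP//B3LYP-D3(BJ)/def2-SVP, in electronic energy in the gas phase, raises the barrier, counted from the separated molecules, by 4.2 kcal/mol.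

Continuum solvent comes last. Going from the gas phase to a conductor-like polarizable continuum model of acetonitrile at B3LYP-D3(BJ)/def2-SVP, in electronic energy, raises the barrier, counted from the separated molecules, by 1.9 kcal/mol, while going from the gas phase to the SMD (solvation model based on density) continuum model of acetonitrile at B3LYP-D3(BJ)/def2-SVP, in electronic energy, moves the barrier, counted from the separated molecules, by 0.3 kcal/mol, which counts as about the same. Toluene is the other medium: going from the gas phase to a conductor-like polarizable continuum model of toluene at B3LYP-D3(BJ)/def2-SVP, in electronic energy, moves the barrier, counted from the separated molecules, by 1.0 kcal/mol, which counts as about the same, and going from the gas phase to the SMD (solvation model based on density) continuum model of toluene at B3LYP-D3(BJ)/def2-SVP, in electronic energy, moves the barrier, counted from the separated molecules, by 0.5 kcal/mol, which counts as about the same.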